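In `[H]/N=[CH:8]\[CH:4]=[C:2](\C)[O:9]O>>C[C:2]#[CH:4].[H]/N=[CH:8]\[O:9]O` the bond to make is C8-O9 and the bonds to break are C4-C8 and C2-O9. The class of this step gathers steps that start from one molecule, drawn from a public data set and recomputed at one level, in each of which, as here, a carbon-oxygen bond forms, a carbon-carbon bond breaks, a carbon-oxygen bond breaks and a carbon-carbon double bond becomes a triple bond. Of a structure only the changing bonds, and which of them have an atom in common, decide on membership; 10 non-hydrogen atoms is the largest member's size. The starting material is one open-chain molecule. C2 bears a methyl group and O9, and O9 is the inner oxygen of a hydroperoxy group, whose outer oxygen holds a hydrogen. C2 is double-bonded to C4, which holds one hydrogen. C4 is singly bonded to C8, and C8 holds one hydrogen and is double-bonded to a nitrogen that carries a hydrogen of its own, which makes this end of the chain an imine. As drawn, C8 and O9 stand on the same side of the C2-C4 double bond, and the hydrogen on nitrogen stands on the same side of the imine double bond as C4. At the saddle point the reacting atoms form a ring of four atoms, with C2 joined to C4, C4 to C8, C8 to O9 and O9 to C2. The step gives two molecules. One is propyne, whose new triple bond joins C2, bearing the methyl group, to C4, bearing its one hydrogen. The other is an imine in which the new C8-O9 bond places the hydroperoxy group on C8. One level throughout, B3LYP-D3(BJ)/def2-SVP, geometries and harmonic frequencies included; 298.15 K, an ideal gas at 1 atm; in this class one molecule passes through the saddle point; each barrier is taken from the minimum at the reactant end of the path. A free energy of activation holds more than the electronic barrier: the changes in zero-point energy and thermal enthalpy, and the entropy change times minus the temperature. -3.0 kcal/mol: that is the correction of this step, whose barrier is 89.3 kcal/mol in electronic energy and 86.3 kcal/mol in free energy. Counted over 78 of the class's steps, the correction has a median of -3.0 kcal/mol; the middle four fifths reach from -4.5 kcal/mol to -2.0 kcal/mol; the step told here lies inside that range. With 3.0 kcal/mol taken off, the electronic barrier met the barrier in free energy within 1.5 kcal/mol in at least four of five counted steps; the same serves for a further step of the class. Here: 89.3 kcal/mol less 3.0 kcal/mol leaves 86.3 kcal/mol, against 86.3 kcal/mol computed: 0.0 kcal/mol apart, inside the margin.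

How often such an estimate holds was counted on some computed cases of the class; for further cases it may hold less often.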